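In `CC(=O)[C:7]#[N+:3][O-:4]` the carbon C7 carries an acetyl group on one side and is triply bonded to N3 on the other; N3 bears the formal positive charge and O4, at the end of the chain, the negative one. In `C=CC[CH:8]=[CH2:2]` the reacting double bond joins the methylene end C2 to C8, and C8 carries the methylene group that leads on to the second, untouched vinyl group.

Which bonds have to change to reach `C=CC[C@@H:8]1[O:4][N:3]=[C:7](C(C)=O)[CH2:2]1`? C7-C2 forms and O4-C8 forms, so a ring closes. C2-C8 drops to a single bond, and the triple bond C7-N3 is drawn as a double bond in the product. The acetyl group stays on C7, the allyl group on C8, next to the ring oxygen.

What do the reacting atoms look like at the saddle point? C7, N3, O4, C8 and C2 form a ring of five atoms there. The saddle point and the minima on both sides of it were optimised at B3LYP-D3(BJ)/def2-SVP in the gas phase, and each further level is a single point on those structures.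

How high is the barrier, and how does the number depend on the level named with it? A convention comes before any answer: unless something else is named, an energy here is an electronic energy at B3LYP-D3(BJ)/def2-SVP in the gas phase, and a barrier is counted from the separated molecules.

On the barrier itself, keeping the structures of the saddle point and of the minima on both sides as B3LYP-D3(BJ)/def2-SVP gave them, the barrier in electronic energy above the separated molecules in the gas phase is 5.0 kcal/mol at B3LYP-D3(BJ)/def2-SVP, 8.2 kcal/mol at M06-2X/6-31G(d) and 9.6 kcal/mol at ωB97X-D/6-311+G(d,p).

What does the step release once both new bonds are closed? The geometry's own level yields a -50.5 kcal/mol reaction energy in electronic energy between the separate, relaxed molecules of the two sides at B3LYP-D3(BJ)/def2-SVP in the gas phase. The next level in the row has a -61.4 kcal/mol reaction energy in electronic energy between the separate, relaxed molecules of the two sides at M06-2X/6-31G(d)//B3LYP-D3(BJ)/def2-SVP in the gas phase. At the third the result is a -54.5 kcal/mol reaction energy in electronic energy between the separate, relaxed molecules of the two sides at ωB97X-D/6-311+G(d,p)//B3LYP-D3(BJ)/def2-SVP in the gas phase.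

How do the other two barriers stand against that of the geometry's own level? For the one, going from B3LYP-D3(BJ)/def2-SVP to M06-2X/6-31G(d)//B3LYP-D3(BJ)/def2-SVP, in electronic energy in the gas phase, raises the barrier, counted from the separated molecules, by 3.2 kcal/mol. For the other, going from B3LYP-D3(BJ)/def2-SVP to ωB97X-D/6-311+G(d,p)//B3LYP-D3(BJ)/def2-SVP, in electronic energy in the gas phase, raises the barrier, counted from the separated molecules, by 4.6 kcal/mol.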